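What did the forecaster have in hand? Only the drawn structures, the list of bonds that change, and the question put to it. Energies, distances and charges were all hidden from it. The reaction as drawn is `[CH:5]#[N+:2][CH2-:7].COC(=O)[C:4](OC(C)=O)=[CH2:3]>>COC(=O)[C@@:4]1(OC(C)=O)[CH:5]=[N:2][CH2:7][CH2:3]1`, and partner A is `[CH:5]#[N+:2][CH2-:7]`, which bears N2, C5 and C7, and partner B is `[CH2:3]=[C:4](OC(C)=O)C(=O)OC`, which bears C3 and C4. In the drawing, C5-C4 forms and C7-C3 forms, so a five-membered ring closes. C7 carries the formal negative charge and N2 the formal positive one. C4 bears both the ester group and the acetoxy group, while C3 is a plain methylene end.

From this the forecaster reasoned that partner A should act as a strong nucleophile through its filled frontier orbital. It reasoned that an alkene with an ester group should be a willing partner, so the barrier was expected to be low. The acetoxy group was thought to offset the ester in part, but the forecaster judged that the alkene would still react readily. For the distances, the forecaster argued that C7 would attack C3 as the electrophilic end, while C5 would approach the substituted C4. The forecaster concluded that the contact at C3 should be the tighter one, and that the two groups on C4 would push the other contact outward. The forecaster expected a strong release of energy from making two sigma bonds out of a pi bond and a dipole. With a low barrier as well, the saddle point was expected to be early, with long forming bonds.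

What has to be known before anything else? The geometry at the saddle point, taken bond by bond. For the contact at the substituted carbon, the optimised structure has a C5-C4 distance of 2.55 Å at the transition state. On that distance, the forecast of 2.75 Å for C5-C4 was 0.20 Å too long. How close has the methylene end of partner B come to the dipole? The same structure shows a C7-C3 distance of 2.39 Å. The forecast of 2.25 Å for C7-C3 was 0.14 Å too short, which counts as a hit.

Distances alone do not tell how much bonding there is, and a second measure is needed. A word on conventions belongs here: charges are IAO charges and bond orders are Wiberg bond orders in the IAO basis, at B3LYP-D3(BJ)/def2-SVP. By that measure, the bond order of C7-C3 at the transition state, 0.27, is larger than that of C5-C4, 0.15. How much is that against the finished bonds? In the calculation, the two forming bonds have made 21% of their change in bond order on average at the transition state. As to where the saddle point lies on the path, the blind forecast that the transition state would be early holds: the saddle point is early.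

Does charge pass between the partners at this point, and in which direction? According to the computed charges, partner A has given up 0.16 e of charge at the transition state. Which orbital pairing stands beside that? Among the frontier orbitals, the gap from the HOMO of partner B to the LUMO of partner A at B3LYP-D3(BJ)/def2-SVP, 7.1 eV, is larger than the gap from the HOMO of partner A to the LUMO of partner B at B3LYP-D3(BJ)/def2-SVP, 4.4 eV.

What remains is the energy, and a number of that kind means nothing until its convention is fixed. Throughout, barriers are counted from the separated molecules; unless something else is named they are given in electronic energy, in the gas phase, at ωB97M-V/def2-TZVP//B3LYP-D3(BJ)/def2-SVP. What does ring closure release? The computed result is a reaction energy of -76.8 kcal/mol in electronic energy between the separate, relaxed molecules of the two sides at ωB97M-V/def2-TZVP//B3LYP-D3(BJ)/def2-SVP in the gas phase. And how high is the climb to the saddle point in which the methyl ester's carbonyl group is s-cis to the reacting C3-C4 double bond? The calculation finds a barrier in electronic energy above the separated molecules at ωB97M-V/def2-TZVP//B3LYP-D3(BJ)/def2-SVP in the gas phase that comes to 4.6 kcal/mol. Regarding that height, the blind forecast of 6.0 kcal/mol for the barrier in electronic energy above the separated molecules at ωB97M-V/def2-TZVP//B3LYP-D3(BJ)/def2-SVP in the gas phase was 1.4 kcal/mol too high, which counts as a hit.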